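Two ring bonds have to break in `COC(=O)[C@@H](C)[c:4]1[n:2][s:9][c:1](=O)[o:3]1>>COC(=O)[C@@H](C)[C:4]#[N+:2][S-:9].O=[C:1]=[O:3]`, namely C4-O3 and S9-C1, and no bond between previously unlinked atoms has to form. The reactant `COC(=O)[C@@H](C)[c:4]1[n:2][s:9][c:1](=O)[o:3]1` is a five-membered ring of C4, N2, S9, C1 and O3. C1 carries the carbonyl oxygen outside the ring, and C4 carries the side chain, a carbon bearing a methyl group and the ester group. With C4-O3 and S9-C1 broken, C1 departs with O3 and the carbonyl oxygen as `O=[C:1]=[O:3]`, while C4, N2 and S9 stay joined in an open chain. C1-O3 rises to a double bond, and C4-N2 becomes the triple bond drawn in `COC(=O)[C@@H](C)[C:4]#[N+:2][S-:9]`, where nitrogen bears a formal positive charge and sulfur a formal negative charge. The side chain on C4 passes through the step as drawn.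

As drawn, from left to right, this step is a loss of carbon dioxide from a 1,3,4-oxathiazol-2-one to a nitrile sulfide.

The saddle point and the minima on both sides were optimised at B3LYP-D3(BJ)/def2-SVP, and every other level here is a single point on those structures. How high is the saddle point at the level of the geometries? What does each other level give for it, and how far does each value stand from the geometries' own?

Unless something else is named, an energy here is an electronic energy at B3LYP-D3(BJ)/def2-SVP in the gas phase, and a barrier is counted from the reactant at its lowest located minimum. The saddle point of this step comes with a barrier of 35.0 kcal/mol in electronic energy above the reactant at its lowest located minimum at B3LYP-D3(BJ)/def2-SVP in the gas phase. The other levels now take their turn, with the pair that shares a functional kept side by side. The saddle point then comes with a barrier of 40.8 kcal/mol in electronic energy above the reactant at its lowest located minimum at PBE0-D3(BJ)/def2-SVP//B3LYP-D3(BJ)/def2-SVP in the gas phase. Next stands a barrier of 41.0 kcal/mol in electronic energy above the reactant at its lowest located minimum at ωB97X-D/def2-SVP//B3LYP-D3(BJ)/def2-SVP in the gas phase. The same saddle point also carries a barrier of 38.5 kcal/mol in electronic energy above the reactant at its lowest located minimum at ωB97X-D/6-311+G(d,p)//B3LYP-D3(BJ)/def2-SVP in the gas phase. The series closes with a barrier of 41.5 kcal/mol in electronic energy above the reactant at its lowest located minimum at ωB97M-V/def2-TZVP//B3LYP-D3(BJ)/def2-SVP in the gas phase.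

The two sides of the reaction have an energy gap of their own, between the reactant and the two product molecules apart from each other. For this pair of sides, the calculation has a 17.2 kcal/mol reaction energy in electronic energy between the separate, relaxed molecules of the two sides at B3LYP-D3(BJ)/def2-SVP in the gas phase. In the same order of levels, the step then shows a 23.9 kcal/mol reaction energy in electronic energy between the separate, relaxed molecules of the two sides at PBE0-D3(BJ)/def2-SVP//B3LYP-D3(BJ)/def2-SVP in the gas phase. Next stands a 20.6 kcal/mol reaction energy in electronic energy between the separate, relaxed molecules of the two sides at ωB97X-D/def2-SVP//B3LYP-D3(BJ)/def2-SVP in the gas phase. The step also carries a 16.7 kcal/mol reaction energy in electronic energy between the separate, relaxed molecules of the two sides at ωB97X-D/6-311+G(d,p)//B3LYP-D3(BJ)/def2-SVP in the gas phase. The series closes with a 23.6 kcal/mol reaction energy in electronic energy between the separate, relaxed molecules of the two sides at ωB97M-V/def2-TZVP//B3LYP-D3(BJ)/def2-SVP in the gas phase.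

What remains open is the distance of each barrier from the value at the level of the geometries, taken in the same order. For the opening case, in electronic energy in the gas phase, the change from B3LYP-D3(BJ)/def2-SVP to PBE0-D3(BJ)/def2-SVP//B3LYP-D3(BJ)/def2-SVP raises the barrier, counted from the reactant at its lowest located minimum, by 5.8 kcal/mol. Taking the second, in electronic energy in the gas phase, the change from B3LYP-D3(BJ)/def2-SVP to ωB97X-D/def2-SVP//B3LYP-D3(BJ)/def2-SVP raises the barrier, counted from the reactant at its lowest located minimum, by 6.0 kcal/mol. For the third, in electronic energy in the gas phase, the change from B3LYP-D3(BJ)/def2-SVP to ωB97X-D/6-311+G(d,p)//B3LYP-D3(BJ)/def2-SVP raises the barrier, counted from the reactant at its lowest located minimum, by 3.5 kcal/mol. And for the fourth, in electronic energy in the gas phase, the change from B3LYP-D3(BJ)/def2-SVP to ωB97M-V/def2-TZVP//B3LYP-D3(BJ)/def2-SVP raises the barrier, counted from the reactant at its lowest located minimum, by 6.5 kcal/mol.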